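Let us begin with the board, where we have drawn `O=[C:4]=[C:5](Cl)Cl.CC(C)[C:9]#[C:7]C(F)(F)F>>CC(C)[C:9]1=[C:7](C(F)(F)F)[C:5](Cl)(Cl)[C:4]1=O`. Partner A is `O=[C:4]=[C:5](Cl)Cl`, which bears C4 and C5, and partner B is `CC(C)[C:9]#[C:7]C(F)(F)F`, which bears C7 and C9. On partner A, C4 carries the oxygen and its neighbour C5 carries two chlorines. On partner B, C9 bears an isopropyl group and C7 bears a trifluoromethyl group. As drawn, from left to right, this step is a [2+2] cycloaddition of a ketene with an alkyne to a cyclobutenone.

The product holds a four-membered ring. In it, C4 is bonded to C9 and C5 is bonded to C7, which gives us two bonds that form. C5-C4 drops to a single bond, and C9-C7 is drawn as a double bond on the product side. Now the open questions. Do C5-C7 and C4-C9 close in step, or does one of them run ahead? And where on the path does the saddle point lie?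

We start with the geometry. The optimised structure has C5-C7 at 2.79 Å and C4-C9 at 1.75 Å at the transition state. For comparison, the ring in the product has C5-C7 at 1.51 Å at the product end of the path and C4-C9 at 1.50 Å. To follow the bonds we need a measure: the bond orders are of Wiberg's kind, in the IAO basis and the charges are IAO charges, at B3LYP-D3(BJ)/def2-SVP. The calculation finds a bond order of 0.13 for C5-C7 at the transition state and a bond order of 0.52 for C4-C9. C5-C7 stands at 13% of its change in bond order, and C4-C9 stands at 53% of its change in bond order. At the transition state, C5-C7 is less advanced than C4-C9. This is an early transition state.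

Which partner gives electrons to the new contact between C4 and C9? On partner A we read a charge of 0.42 e on C4 at the reactant end of the path, beside a charge of 0.31 e on C4 at the transition state. On partner B we read a charge of 0.04 e on C9 at the reactant end of the path, beside a charge of 0.05 e on C9 at the transition state.

Now we turn to the energy. Unless something else is named, barriers are counted from the separated molecules and given in electronic energy, in the gas phase, at ωB97M-V/def2-TZVP//B3LYP-D3(BJ)/def2-SVP. How high is the climb? The calculation gives a barrier of 21.6 kcal/mol at ωB97M-V/def2-TZVP//B3LYP-D3(BJ)/def2-SVP in the gas phase, in electronic energy, above the separated molecules.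

What does it cost to bend each partner into shape? The electronic distortion energy of partner A at B3LYP-D3(BJ)/def2-SVP in the gas phase, 26.6 kcal/mol, is larger than that of partner B, 7.7 kcal/mol. Against these costs stands an electronic interaction energy of -20.5 kcal/mol between the two distorted partners at the transition state at B3LYP-D3(BJ)/def2-SVP in the gas phase.

Where does the step end? The two sides are separated by a reaction energy of -56.2 kcal/mol at ωB97M-V/def2-TZVP//B3LYP-D3(BJ)/def2-SVP in the gas phase, in electronic energy, between the separate, relaxed molecules of the two sides.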